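Look at the ring with me before you think of any energy. The reactant, `C1COCOC1`, is a saturated six-membered ring with two oxygens, and one methylene group sits between those oxygens. On the other side of each oxygen you find another methylene group, and one further methylene carbon closes the ring between these. Everything that happens in this case happens at a methylene carbon next to an oxygen.

Which bonds change? For channel 1 read the labels in `C1OC[CH2:4][CH2:3][O:8]1>>C(OC[CH3:4])[O+:8]=[CH-:3]`. C3 bears H3, is bonded to O8 on one side and to the ring carbon C4 on the other. C4-C3 breaks, C3-H3 breaks, and C4-H3 forms. The ring is therefore opened in the product, `[CH-:3]=[O+:8]COC[CH3:4]`, where C4 has become the methyl end of an ethyl group and C3 keeps one hydrogen beside O8. For channel 2 read `C1C[CH2:1][O:5]CO1>>C1C[C-:1]=[O+:5]CO1.[H][H]`. Here C1 bears H1a and H1b and is bonded to O5. C1-H1a breaks, C1-H1b breaks, and H1a-H1b forms. The ring stays closed in `[C-]1=[O+]COCC1`, and dihydrogen lies beside it in the same optimised structure.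

What would you expect from the drawings alone? The forecaster reasoned that each channel, read backwards, is the insertion of an oxygen-stabilised carbene into a bond, and that each barrier should therefore lie close to the energy of its product. It reasoned that the bond bookkeeping of the two channels should cost about the same. The forecaster thought that the carbon-carbon bond given up in channel 1 would be the weakest one in the molecule, and that the hydrogen shift to the neighbouring carbon would keep that transition state compact. It thought that channel 2 would get little relief from keeping its ring, and that two hydrogens leaving one carbon would be the more awkward arrangement. The forecaster expected that channel 1 would have the lower barrier, with both barriers high.

A word on conventions: barriers are counted from the reactant as the data set optimised it; unless something else is named they are given in electronic energy, in the gas phase, at ωB97X-D3/def2-TZVP. The energies at ωB97X-D3/def2-TZVP are those of the data set of Grambow, Pattanaik and Green; the set checked for each saddle point that the motion of the imaginary mode fits the bonds that change and reports no path followed down from any of them; bond orders, charges and any energy named at B3LYP-D3(BJ)/def2-SVP are ours, on the data set's geometries. As to which channel comes out below the other, the blind forecast that channel 1 would have the lower barrier holds: the barrier in electronic energy at ωB97X-D3/def2-TZVP in the gas phase (above the reactant as the data set optimised it) on channel 1, 91.3 kcal/mol, is lower than that on channel 2, 93.9 kcal/mol. On the size of the separation: the blind forecast of 5.0 kcal/mol for the gap by which channel 1 would lie below the other, both barriers taken in electronic energy at ωB97X-D3/def2-TZVP in the gas phase (above the reactant as the data set optimised it), came out 2.4 kcal/mol too large.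

Put as one difference, the barrier in electronic energy at ωB97X-D3/def2-TZVP in the gas phase (above the reactant as the data set optimised it) of channel 2 lies 2.6 kcal/mol above that of channel 1. No winner is named among these channels: the data set holds further channels from this reactant that are not told here.

And the product sides? In the calculation, the reaction energy in electronic energy at ωB97X-D3/def2-TZVP in the gas phase (between the two sides as the data set optimised them) on channel 1, 71.5 kcal/mol, is lower than that on channel 2, 82.1 kcal/mol. At this level the channels differ more in overall cost than the forecaster's bond bookkeeping suggested. At the same level each barrier lies further above the energy of its product than the forecaster expected.

Now go to the two saddle points themselves. You need a definition here: by bond order is meant the Wiberg bond order in the IAO basis, by charge the IAO charge, at B3LYP-D3(BJ)/def2-SVP on the data set's geometries. In each channel three of the four named atoms form a ring at the transition state, and the carbon-oxygen bond lies outside it. Where on the scale between the two sides do the saddle points stand? Computed bond orders say that the transition state is central in both channels. In channel 2 you can set two of the bonds side by side: at the transition state of channel 2, C1-H1a and H1a-H1b are about equally far along. How evenly do the bonds share the change? Here the synchronicity at the transition state of channel 1, 0.96, and that at the transition state of channel 2, 0.95, are about the same. The charges give you a contrast between the members. Channel 1 shows C3 with a charge of -0.16 e at the transition state of channel 1, H3 with a charge of 0.20 e and C4 with a charge of -0.35 e. Channel 2 shows C1 with a charge of -0.02 e at the transition state of channel 2, H1a with a charge of 0.12 e and H1b with a charge of -0.06 e.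

How far have the forming and breaking bonds come on average? For these, the mean share of their change in bond order that the three forming and breaking bonds have made at the transition state of channel 2, 54%, is larger than that at the transition state of channel 1, 44%. Does that mean share go along with the barrier here? In this pair the lower barrier in electronic energy at ωB97X-D3/def2-TZVP in the gas phase goes with the smaller mean share of their change in bond order that the three forming and breaking bonds have made at the transition state.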